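Student: What is the barrier of this step, and does one saddle point give just one number?

Tutor: Start with the drawing, `CC[C:5]#[N+:3][CH2-:4].C[C:1]#[C:8]c1cc(F)cc(F)c1>>CC[C:5]1=[N:3][CH2:4][C:1](C)=[C:8]1c1cc(F)cc(F)c1`. C5 carries an ethyl group and is bonded to N3, which bears a formal positive charge. C4 sits on the other side of N3 as a methylene end with a formal negative charge. In the other partner, C1 carries a methyl group and C8 carries a difluorophenyl ring. Two bonds form, C5-C8 and C4-C1. The product holds a five-membered ring. The step drawn here, read from left to right, is a 1,3-dipolar cycloaddition of a nitrile ylide to an alkyne.

Before any calculation, what might one say from these structures? The forecaster reasoned that the ylide would be high in energy, with a narrow frontier gap to the alkyne. It reasoned that such a partner should react readily. It expected the two substituents on the alkyne and a twist of the aryl ring to add something to the barrier. The forecaster mistakenly judged the ethyl group on C5 to be remote, though it sits directly on a bond-forming carbon, and so expected it not to matter much. The forecaster reasoned that two carbon-carbon sigma bonds would replace a pi bond of the ylide and a pi bond of the alkyne. It expected the ring closure to run downhill, helped by conjugation of the aryl ring with the new double bond.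

Now for the energies. Unless something else is named, an energy here is an electronic energy at ωB97M-V/def2-TZVP on geometries from B3LYP-D3(BJ)/def2-SVP in the gas phase and a barrier is counted from the complex of the two partners. For this step the calculation arrives at a barrier that comes to 13.2 kcal/mol in electronic energy above the complex of the two partners at ωB97M-V/def2-TZVP//B3LYP-D3(BJ)/def2-SVP in the gas phase. The blind forecast of 10.0 kcal/mol for the barrier in electronic energy above the complex of the two partners at ωB97M-V/def2-TZVP//B3LYP-D3(BJ)/def2-SVP in the gas phase lies 3.2 kcal/mol under the calculated value.

That is one number for the saddle point, and your question asks about the others. Keep the geometries and change the level. The barrier in electronic energy above the complex of the two partners in the gas phase, always with the saddle point and the minima on both sides as optimised at B3LYP-D3(BJ)/def2-SVP, comes to 12.3 kcal/mol at B3LYP-D3(BJ)/def2-SVP, 12.7 kcal/mol at M06-2X/6-31G(d), 13.5 kcal/mol at M06-2X/def2-TZVP and 13.2 kcal/mol at ωB97M-V/def2-TZVP. Take the level on which the geometries were optimised as the reference. Set against B3LYP-D3(BJ)/def2-SVP, M06-2X/6-31G(d)//B3LYP-D3(BJ)/def2-SVP moves the barrier, counted from the complex of the two partners, by 0.4 kcal/mol: the two values count as about the same; both barriers are in electronic energy in the gas phase. The second comparison keeps that reference: set against B3LYP-D3(BJ)/def2-SVP, M06-2X/def2-TZVP//B3LYP-D3(BJ)/def2-SVP raises the barrier, counted from the complex of the two partners, by 1.2 kcal/mol; both barriers are in electronic energy in the gas phase.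

The medium comes last. The barrier, counted from the complex of the two partners, rises by 1.2 kcal/mol on the way from the gas phase into a conductor-like polarizable continuum model of acetonitrile, at B3LYP-D3(BJ)/def2-SVP, in electronic energy. With the second model of that solvent, the barrier, counted from the complex of the two partners, rises by 1.6 kcal/mol on the way from the gas phase into the SMD (solvation model based on density) continuum model of acetonitrile, at B3LYP-D3(BJ)/def2-SVP, in electronic energy. Then we turn to the other solvent. The barrier, counted from the complex of the two partners, moves by 0.6 kcal/mol on the way from the gas phase into a conductor-like polarizable continuum model of toluene, at B3LYP-D3(BJ)/def2-SVP, in electronic energy: the two values count as about the same. In its second model, the barrier, counted from the complex of the two partners, moves by 0.8 kcal/mol on the way from the gas phase into the SMD (solvation model based on density) continuum model of toluene, at B3LYP-D3(BJ)/def2-SVP, in electronic energy: the two values count as about the same.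

Finally, consider where the step leads. The ring closure shows a -83.2 kcal/mol reaction energy in electronic energy between the minima at the two ends of the path at B3LYP-D3(BJ)/def2-SVP in the gas phase. The step ends with a -89.8 kcal/mol reaction energy in electronic energy between the minima at the two ends of the path at ωB97M-V/def2-TZVP//B3LYP-D3(BJ)/def2-SVP in the gas phase. The blind forecast of -65.0 kcal/mol for the reaction energy in electronic energy between the minima at the two ends of the path at ωB97M-V/def2-TZVP//B3LYP-D3(BJ)/def2-SVP in the gas phase lies 24.8 kcal/mol over the calculated value.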